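Let us start with what the forecaster has on the board and what it lacks. It has the drawn structures, the list of bonds that change, the method and the question. It has no energy, no length and no bond order from any calculation.

The structures themselves are quickly read. The reactant is `C=[C:2]1N=[CH:1][O:6][C:9]1=O`, a ring of five atoms with an exocyclic methylene group on C2 and a carbonyl group at C9. The products are `O=[C:9]=[O:6]` and `C=[C:2]1N=[CH:1]1`. In the reactant C1 and C2 are both joined to the ring nitrogen, and they have no bond to each other. C2-C1 forms, and that gives a ring of three atoms made of C1, C2 and the nitrogen. C9-C2 breaks and C1-O6 breaks, which sets C9 and O6 free as carbon dioxide. The whole step reads `C=[C:2]1N=[CH:1][O:6][C:9]1=O>>O=[C:9]=[O:6].C=[C:2]1N=[CH:1]1`.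

Now the reasoning from the structures alone. The forecaster pictured a fragmentation in which both ring bonds give way while the small ring closes. It reasoned that parting with two strong sigma bonds at once should cost what such ring fragmentations usually cost, and it expected the stability of carbon dioxide to pay back only part of that. For the geometry, the forecaster reasoned that C1 and C2 should have come toward each other at the saddle point but would not yet be bonded. It expected the single bond C1-O6 to be stretched well past its resting length. The forecaster judged that making and breaking would both stand about midway, so it expected a central transition state.

We turn to the calculation and take geometry before energy. At the saddle point the reacting atoms C1, C2, C9 and O6 form a ring of four atoms. For the new bond, the optimised saddle point has a C2-C1 distance of 1.60 Å at the transition state, and the path ends with a C2-C1 distance of 1.40 Å at the product end of the path. The blind forecast of 2.05 Å for C2-C1 at the transition state came out 0.45 Å too long.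

The next bond to ask about is the carbon-oxygen bond of the ring. It starts from a C1-O6 distance of 1.36 Å at the reactant end of the path and reaches a C1-O6 distance of 2.21 Å at the transition state. On this distance, the forecast of 1.95 Å for C1-O6 came out 0.26 Å too short.

The remaining bond is the one that holds C9 to the ring. Here we find a C9-C2 distance of 1.50 Å at the reactant end of the path and then a C9-C2 distance of 1.58 Å at the transition state.

How far has each bond come? A word on conventions before we answer: the charges are IAO charges and the bond orders are of Wiberg's kind, in the IAO basis, at B3LYP-D3(BJ)/def2-SVP. With that settled, C2-C1 stands at 60% of its change in bond order at the transition state, and C1-O6 stands at 84% of its change in bond order. For the third bond, C9-C2 stands at 19% of its change in bond order. As for the sequence, along the path C9-C2 lags behind C2-C1, and along the path C9-C2 lags behind C1-O6. The whole event stays one event: the path has a single stage. We can also put one figure on the set, since on average the three forming and breaking bonds stand at 54% of their change in bond order at the transition state. Regarding where the saddle point sits between the two ends, the blind forecast that the transition state would be central holds: the transition state is central.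

What is left is the height of the climb. The convention for energies comes here: barriers are counted from the minimum at the reactant end of the path; unless something else is named they are given in electronic energy, in the gas phase, at ωB97M-V/def2-TZVP//B3LYP-D3(BJ)/def2-SVP. Between the two ends, the calculation finds a reaction energy in electronic energy between the minima at the two ends of the path at ωB97M-V/def2-TZVP//B3LYP-D3(BJ)/def2-SVP in the gas phase that comes to 37.1 kcal/mol. The saddle point itself stands for a barrier of 91.3 kcal/mol in electronic energy above the minimum at the reactant end of the path at ωB97M-V/def2-TZVP//B3LYP-D3(BJ)/def2-SVP in the gas phase. Set against that figure, the blind forecast of 52.0 kcal/mol for the barrier in electronic energy above the minimum at the reactant end of the path at ωB97M-V/def2-TZVP//B3LYP-D3(BJ)/def2-SVP in the gas phase came out 39.3 kcal/mol too low.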